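Which groups sit on or next to the reacting atoms of this step, `CC(=O)[C:9]#[N+:7][O-:5].C[C:6]#[C:8]c1ccoc1>>CC(=O)[c:9]1[n:7][o:5][c:8](-c2ccoc2)[c:6]1C`?

The step drawn here, read from left to right, is a 1,3-dipolar cycloaddition of a nitrile oxide to an alkyne.

The nitrile oxide `CC(=O)[C:9]#[N+:7][O-:5]` carries an acetyl group on C9, whose carbonyl carbon is bonded directly to that atom. C9 is triply bonded to N7. N7 bears the positive formal charge and is bonded to O5, which bears the negative one. The alkyne `C[C:6]#[C:8]c1ccoc1` has a methyl group on C6 and a furan ring on C8, the two carbons of its triple bond. In the furan ring, the carbon bonded to C8 is one atom removed from the ring oxygen.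

Which new bonds join the two molecules? Two bonds form: C9-C6 and O5-C8. The methyl-bearing carbon of the alkyne meets the acetyl-bearing carbon, and the furan-bearing carbon meets the oxygen.

What does the product hold? In `CC(=O)[c:9]1[n:7][o:5][c:8](-c2ccoc2)[c:6]1C`, a five-membered isoxazole ring runs through C9, N7, O5, C8 and C6, and the molecule carries no formal charges. C6-C8 and C9-N7, each drawn triple on the left, are ring bonds on the right.

Every structure stays as optimised in the gas phase; a solvent model changes the energy alone; one level serves throughout, B3LYP-D3(BJ)/def2-SVP, and the energies are electronic; every barrier is taken from the separated molecules.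

The barrier of this step is 9.5 kcal/mol in the gas phase, 10.9 kcal/mol in a conductor-like polarizable continuum model of toluene; that makes a shift of +1.4 kcal/mol.

Taking the 285 counted steps of the class together, the median shift of the barrier is +1.1 kcal/mol; eight of ten lie between +0.6 kcal/mol and +1.6 kcal/mol; this step is one of the counted; it lies within that span.

Should a further step of the class come up, the estimate of the barrier in the conductor-like model of toluene is the value in the gas phase plus 1.1 kcal/mol; the margin that goes with the estimate is 0.5 kcal/mol (so far does the span reach from its median); the margin takes up the spread of the shift: how near a continuum model comes to a real solvent is another matter.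

Worked through for this step, 9.5 kcal/mol plus 1.1 kcal/mol equals 10.6 kcal/mol; the barrier computed in the conductor-like model of toluene is 10.9 kcal/mol, so that 0.3 kcal/mol lies between the two, inside the margin; without the 1.1 kcal/mol of the rule the gap is 1.4 kcal/mol.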